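Student: The diene `[CH2:1]=[CH:8]/[CH:3]=[CH:2]/Br` and the aldehyde `[O:9]=[CH:4]Cc1cccnc1` can join in several ways; what does each way look like, and what barrier does it have?

Tutor: Let us start with what every path shares. The same two molecules go in, and every product holds a new six-membered ring made of O9, C4 and the four carbons of the diene. The diene has C1 at its methylene end and C2 at the end that carries the bromine, with C3 and C8 between them. The aldehyde brings its carbonyl, C4 and O9, and its pyridine ring stays attached to C4 through a methylene link. On every path C4-O9 drops to a single bond, C2-C3 and C1-C8 each drop to a single bond, and C3-C8 rises to a double bond. At each transition state the reacting atoms form a ring of six atoms.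

The fork lies in which end of the diene meets which end of the carbonyl. The meta pairing is drawn as `Br/[CH:2]=[CH:3]/[CH:8]=[CH2:1].c1cncc(C[CH:4]=[O:9])c1>>Br[C@@H:2]1[CH:3]=[CH:8][CH2:1][C@H:4](Cc2cccnc2)[O:9]1`. Here C1-C4 and C2-O9 form, and C2, still carrying its bromine, ends up bonded to the ring oxygen. The ortho pairing is drawn as `Br/[CH:2]=[CH:3]/[CH:8]=[CH2:1].c1cncc(C[CH:4]=[O:9])c1>>Br[C@H:2]1[CH:3]=[CH:8][CH2:1][O:9][C@@H:4]1Cc1cccnc1`. Here C2-C4 and C1-O9 form, and C1 ends up bonded to the ring oxygen. Each pairing then goes by two names, endo and exo, and the two products of a pairing differ, as drawn, in the configuration at C4. That leaves four paths to follow: endo meta, exo meta, exo ortho and endo ortho.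

Three questions are open. How far has each new bond come at each transition state? What barrier does each path have? Does any path stand clear of the others?

Take the bonds to begin with, and note that the charges are IAO charges and the bond orders are of Wiberg's kind, in the IAO basis, at B3LYP-D3(BJ)/def2-SVP. In the meta pairing, C1-C4 has made 54% of its change in bond order at the transition state of the endo meta path, and C2-O9 has made 25% of its change in bond order. Its second path looks like this: C1-C4 has made 50% of its change in bond order at the transition state of the exo meta path, and C2-O9 has made 30% of its change in bond order. Now the ortho pairing, with its own two new bonds. There, C2-C4 has made 45% of its change in bond order at the transition state of the exo ortho path, and C1-O9 has made 39% of its change in bond order. On its second path, C2-C4 has made 46% of its change in bond order at the transition state of the endo ortho path, and C1-O9 has made 38% of its change in bond order.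

Now the energies, for which the level is ωB97M-V/def2-TZVP//B3LYP-D3(BJ)/def2-SVP in the gas phase, the energies are given in electronic energy and a barrier is counted from the separated molecules, unless something else is named. For the meta pairing, the calculation comes to a 22.0 kcal/mol barrier in electronic energy above the separated molecules at ωB97M-V/def2-TZVP//B3LYP-D3(BJ)/def2-SVP in the gas phase on the endo meta path. Its second path has a 23.0 kcal/mol barrier in electronic energy above the separated molecules at ωB97M-V/def2-TZVP//B3LYP-D3(BJ)/def2-SVP in the gas phase on the exo meta path. The ortho pairing shows a 23.7 kcal/mol barrier in electronic energy above the separated molecules at ωB97M-V/def2-TZVP//B3LYP-D3(BJ)/def2-SVP in the gas phase on the exo ortho path. Its second path has a 22.7 kcal/mol barrier in electronic energy above the separated molecules at ωB97M-V/def2-TZVP//B3LYP-D3(BJ)/def2-SVP in the gas phase on the endo ortho path.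

Can the two endo paths be told apart? The barrier in electronic energy above the separated molecules at ωB97M-V/def2-TZVP//B3LYP-D3(BJ)/def2-SVP in the gas phase of the endo meta path and that of the endo ortho path lie 0.7 kcal/mol apart, which counts as about the same. Put as a verdict, the endo meta path and the endo ortho path lie too close to name a winner. Over the four paths the calculation spans a range of 1.7 kcal/mol between the lowest and the highest value of the barrier in electronic energy above the separated molecules at ωB97M-V/def2-TZVP//B3LYP-D3(BJ)/def2-SVP in the gas phase in the series. Now two pairs side by side. The barrier in electronic energy above the separated molecules at ωB97M-V/def2-TZVP//B3LYP-D3(BJ)/def2-SVP in the gas phase on the exo ortho path, 23.7 kcal/mol, is higher than that on the endo meta path, 22.0 kcal/mol. The barrier in electronic energy above the separated molecules at ωB97M-V/def2-TZVP//B3LYP-D3(BJ)/def2-SVP in the gas phase on the endo ortho path, 22.7 kcal/mol, and that on the exo meta path, 23.0 kcal/mol, are about the same.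

Where on the path does each transition state stand? The transition state of the endo meta path is early, and the transition state of the exo meta path is central. In the ortho pairing, the transition state of the exo ortho path is central, and the transition state of the endo ortho path is central. Which new bond has come further in the meta pairing? At the transition state of the endo meta path, C1-C4 is further along than C2-O9, and at the transition state of the exo meta path, C1-C4 is further along than C2-O9.

And the charges on the two ends of the diene? One meta path carries a charge of -0.28 e on C1 at the transition state of the endo meta path beside a charge of -0.08 e on C2. One ortho path carries a charge of -0.22 e on C2 at the transition state of the endo ortho path beside a charge of -0.12 e on C1.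

Last, the products. The meta pairing gives a reaction energy of -31.7 kcal/mol in electronic energy between the separate, relaxed molecules of the two sides at ωB97M-V/def2-TZVP//B3LYP-D3(BJ)/def2-SVP in the gas phase on the endo meta path. Its second path gives a reaction energy of -34.8 kcal/mol in electronic energy between the separate, relaxed molecules of the two sides at ωB97M-V/def2-TZVP//B3LYP-D3(BJ)/def2-SVP in the gas phase on the exo meta path. The ortho pairing gives a reaction energy of -31.2 kcal/mol in electronic energy between the separate, relaxed molecules of the two sides at ωB97M-V/def2-TZVP//B3LYP-D3(BJ)/def2-SVP in the gas phase on the exo ortho path. Its second path gives a reaction energy of -30.5 kcal/mol in electronic energy between the separate, relaxed molecules of the two sides at ωB97M-V/def2-TZVP//B3LYP-D3(BJ)/def2-SVP in the gas phase on the endo ortho path.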